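The groups at the reacting atoms can be read from the drawn reaction: `Br[c:9]1[cH:1][cH:7]o[cH:4]1.C[C:3]([N+](=O)[O-])=[CH2:6]>>C[C@:3]1([N+](=O)[O-])[C@@H:7]2O[C@@H:4]([C:9](Br)=[CH:1]2)[CH2:6]1`. As drawn, from left to right, this step is a Diels-Alder reaction. On the left, `Br[c:9]1[cH:1][cH:7]o[cH:4]1` is a furan, a five-membered ring of four carbons and one oxygen. The oxygen links C7 and C4, and each of these carbons carries one hydrogen; C1 also carries one hydrogen, while C9 carries the bromine. As drawn, one double bond joins C7 to C1 and another joins C9 to C4. The partner, `[CH2:6]=[C:3](C)[N+](=O)[O-]`, is a nitroalkene: C3 carries a methyl group and a nitro group, and a double bond joins it to C6, a methylene end. On the right stands one bicyclic molecule, `C[C@@:3]1([N+](=O)[O-])[CH2:6][C@H:4]2O[C@@H:7]1[CH:1]=[C:9]2Br`. C7-C3 forms, and C4-C6 forms. C7-C1 drops to a single bond, and C9-C4 drops to a single bond. C1-C9 rises to a double bond. C3-C6 drops to a single bond. The new six-membered carbocycle runs through C7, C1, C9, C4, C6 and C3, and the oxygen bridges C7 and C4. The product as drawn has defined stereocentres at C3, C7 and C4. The geometries come from B3LYP-D3(BJ)/def2-SVP and stay the same at both levels; the energies are electronic, in the gas phase; a reaction energy is the difference between the separate, relaxed molecules of the two sides. The reaction energy of this step is -14.3 kcal/mol at B3LYP-D3(BJ)/def2-SVP, -9.3 kcal/mol at B3LYP-D3(BJ)/def2-TZVP, a shift of +5.0 kcal/mol. Among the 4,069 steps counted for this class, the shift has its median at +7.6 kcal/mol; +5.0 kcal/mol to +8.9 kcal/mol holds eight of ten; this step is among those counted and lies at the lower end of that span. For a further step in this class, add 7.6 kcal/mol to its reaction energy at B3LYP-D3(BJ)/def2-SVP to estimate the one at B3LYP-D3(BJ)/def2-TZVP; the margin is 2.6 kcal/mol, that span's farthest reach from its median; the margin is on the shift between the two levels alone, not on how accurate either level is. For this step the rule yields -14.3 kcal/mol plus 7.6 kcal/mol, that is -6.7 kcal/mol, where B3LYP-D3(BJ)/def2-TZVP gives -9.3 kcal/mol, a gap of 2.6 kcal/mol, inside the margin. On the same geometries the more reliable ωB97M-V/def2-TZVP gives this step a reaction energy of -18.7 kcal/mol.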